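`[CH2-][N:7](C=[C:2]=[NH2+])[CH:4](C)C`

Two bonds carry this step, so let us put them on the board: C4-N7 breaks and C4-C2 forms. Here is the whole change with its labels, `[CH2-][N:7](C=[C:2]=[NH2+])[CH:4](C)C>>C=[N:7]/C=[C:2](/N)[CH:4](C)C`. In the reactant `[CH2-][N:7](C=[C:2]=[NH2+])[CH:4](C)C` the isopropyl carbon C4 is attached to N7. That nitrogen also bears a methylene carbon drawn with a negative charge and a vinylic carbon that is joined to C2. C2 in turn is drawn with a double bond to the positively charged terminal nitrogen. In the product `C=[N:7]/C=[C:2](/N)[CH:4](C)C` the isopropyl group stands on C2, the formal charges are gone, N7 has a double bond to the methylene carbon, and the terminal nitrogen is a plain amino group on C2. So C4 moves from N7 across one intervening carbon to C2.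

We located the saddle point and the two minima beside it at B3LYP-D3(BJ)/def2-SVP, and every other level we look at is a single point on those structures. Before any energy goes on the board we fix our convention: what follows is electronic energy at B3LYP-D3(BJ)/def2-SVP in the gas phase wherever nothing else is named, with each barrier counted from the minimum at the reactant end of the path.

What do we want to know? How high is the barrier for this shift of the isopropyl group? And what happens to that number when we leave the geometry's own level for each of the three others?

We take the shifts before the barriers themselves. We begin with the level that carries the same functional name and the same basis set, and there set against B3LYP-D3(BJ)/def2-SVP, B3LYP/def2-SVP//B3LYP-D3(BJ)/def2-SVP moves the barrier, counted from the minimum at the reactant end of the path, by 0.3 kcal/mol, which counts as about the same, both in electronic energy in the gas phase. Next we turn to the two levels with the triple-zeta basis. For one of them, set against B3LYP-D3(BJ)/def2-SVP, M06-2X/def2-TZVP//B3LYP-D3(BJ)/def2-SVP raises the barrier, counted from the minimum at the reactant end of the path, by 6.4 kcal/mol, both in electronic energy in the gas phase. For the other, set against B3LYP-D3(BJ)/def2-SVP, ωB97M-V/def2-TZVP//B3LYP-D3(BJ)/def2-SVP raises the barrier, counted from the minimum at the reactant end of the path, by 5.3 kcal/mol, both in electronic energy in the gas phase.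

Now we write the barriers side by side, in that same order of levels: the barrier in electronic energy above the minimum at the reactant end of the path in the gas phase, always with the saddle point and the minima on both sides as optimised at B3LYP-D3(BJ)/def2-SVP, comes to 42.9 kcal/mol at B3LYP-D3(BJ)/def2-SVP, 43.2 kcal/mol at B3LYP/def2-SVP, 49.3 kcal/mol at M06-2X/def2-TZVP and 48.2 kcal/mol at ωB97M-V/def2-TZVP.

That leaves the energy between the two minima, which we take in the same order. At the geometry's own level the computed value is a -49.2 kcal/mol reaction energy in electronic energy between the minima at the two ends of the path at B3LYP-D3(BJ)/def2-SVP in the gas phase. Then comes a -49.0 kcal/mol reaction energy in electronic energy between the minima at the two ends of the path at B3LYP/def2-SVP//B3LYP-D3(BJ)/def2-SVP in the gas phase. The third line on the board is a -50.4 kcal/mol reaction energy in electronic energy between the minima at the two ends of the path at M06-2X/def2-TZVP//B3LYP-D3(BJ)/def2-SVP in the gas phase. The fourth is a -51.1 kcal/mol reaction energy in electronic energy between the minima at the two ends of the path at ωB97M-V/def2-TZVP//B3LYP-D3(BJ)/def2-SVP in the gas phase.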